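`C[C:4]1(C)[C:9](=O)[O:7][C@H:8]1c1cccc([N+](=O)[O-])c1`

Bonds to keep straight in this one, C4-C9, C8-O7, C4-C8 and O7-C9, all in a single reaction: `C[C:4]1(C)[C:9](=O)[O:7][C@H:8]1c1cccc([N+](=O)[O-])c1>>C[C:4](C)=[CH:8]c1cccc([N+](=O)[O-])c1.O=[C:9]=[O:7]`. C4-C9 breaks and C8-O7 breaks. C4-C8 rises to a double bond, and O7-C9 rises to a double bond. That is the whole list of changes.

Now the reactant, `C[C:4]1(C)[C:9](=O)[O:7][C@H:8]1c1cccc([N+](=O)[O-])c1`, read atom by atom. It is a beta-lactone, a four-membered ring made of C4, C9, O7 and C8. C4 carries two methyl groups and is bonded to C9 and C8 in the ring. C9 is the carbonyl carbon: its double-bonded oxygen stands outside the ring, and O7 is the ring oxygen. C8 carries one hydrogen and the benzene ring, and it is the one stereocentre as drawn. The nitro group stands meta to the ring position that bears C8.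

Walk round the lactone ring: C4, C9, O7, C8, back to C4. C4-C9 and C8-O7 are opposite sides of that ring, so cutting both splits it into two fragments, and each fragment keeps one of the remaining ring bonds. One fragment holds C9 and O7. C9 then has two doubly bonded oxygens, the old carbonyl oxygen and O7, and that is carbon dioxide, `O=C=O`. The other fragment holds C4 and C8, now the alkene `C[C:4](C)=[CH:8]c1cccc([N+](=O)[O-])c1`, with two methyl groups on C4 and the hydrogen and the nitrophenyl group on C8. The stereocentre at C8 is gone in the alkene as drawn. Bookkeeping: two single bonds of the ring are lost, and two double bonds take their place. No hydrogen moves, and the nitrophenyl group stays intact as drawn.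

No structure was relaxed in a solvent: each number there rests on single points at the gas-phase geometries and is set against the gas phase; energies are electronic, at B3LYP-D3(BJ)/def2-SVP, the barrier counted from the minimum at the reactant end of the path; 0.5 kcal/mol or less counts as about the same. The calculation finds a barrier of 38.9 kcal/mol in the gas phase for this split of the lactone ring. The conductor-like model lowers the barrier by 3.8 kcal/mol in acetonitrile and lowers it by 1.9 kcal/mol in toluene. SMD lowers the barrier by 3.5 kcal/mol in acetonitrile and lowers it by 1.5 kcal/mol in toluene. The conductor-like model and SMD lie within 0.5 kcal/mol of each other in the barrier, for each solvent. Charges are IAO charges. The labelled atoms as drawn are C4, C9, O7 and C8, the ring atoms of the lactone: C4-C9 and C8-O7 break, while C4-C8 and O7-C9 each rise to a double bond. The labelled atoms bear 0.23 e more charge, whatever its sign, at the transition state than at the reactant end of the path. Of every 100 steps computed alike whose labelled atoms bear over 0.10 e more charge, signs aside, at the transition state, acetonitrile in the conductor-like model lowers the barrier in 64, leaves it about the same in 20 and raises it in 16: this step is one of the 64 with the lower barrier; in SMD acetonitrile lowers this step's barrier.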